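Study notes, barrier bookkeeping for one saddle point. In `C1COC(/[C:6](=[CH:3]\COC[CH:5]=[CH2:1])[CH:2]=[CH2:9])O1>>C1COC([C:6]2=[CH:2][CH2:9][CH2:1][C@@H:5]3COC[C@H:3]32)O1`, a cyclic acetal ring sits on C6, a vinyl group made of C2 and C9 also sits on C6, and C3 carries a methylene that runs through an oxygen to a second methylene on C5. C5 and C1 are the two carbons of a terminal alkene.

The step drawn here, read from left to right, is an intramolecular Diels-Alder reaction.

Reading the drawing: C3-C5 and C9-C1 form, C6-C2 rises to a double bond, and C3-C6, C2-C9 and C5-C1 each drop to a single bond. The product as drawn has a six-membered all-carbon ring fused to a five-membered ring holding one oxygen, and the acetal ring rides along unchanged.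

So what is "the barrier" of this one saddle point? From which starting point is it counted, how far does it move between levels of theory, and does a continuum medium shift it?

The convention for these notes comes now: unless something else is named, an energy here is an electronic energy at ωB97M-V/def2-TZVP on geometries from B3LYP-D3(BJ)/def2-SVP in the gas phase, and a barrier is counted from the reactant at its lowest located minimum. On that convention the step faces a barrier in electronic energy above the reactant at its lowest located minimum at ωB97M-V/def2-TZVP//B3LYP-D3(BJ)/def2-SVP in the gas phase that comes to 24.5 kcal/mol.

Now the zero. The minimum at the reactant end of the path is a starting point of its own, and from it the calculation has a barrier in electronic energy above the minimum at the reactant end of the path at ωB97M-V/def2-TZVP//B3LYP-D3(BJ)/def2-SVP in the gas phase that comes to 20.3 kcal/mol.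

What does the choice of level do to the count? With the geometries held, the barrier in electronic energy above the reactant at its lowest located minimum in the gas phase, always with the saddle point and the minima on both sides as optimised at B3LYP-D3(BJ)/def2-SVP, comes to 20.8 kcal/mol at B3LYP-D3(BJ)/def2-SVP, 23.8 kcal/mol at B3LYP/6-31G(d), 20.3 kcal/mol at B3LYP-D3(BJ)/6-31G(d), 18.5 kcal/mol at PBE0-D3(BJ)/def2-TZVP and 24.5 kcal/mol at ωB97M-V/def2-TZVP.

Next, each shift against the level of the geometries. Beginning with the smaller basis, in electronic energy in the gas phase, the change from B3LYP-D3(BJ)/def2-SVP to B3LYP/6-31G(d)//B3LYP-D3(BJ)/def2-SVP raises the barrier, counted from the reactant at its lowest located minimum, by 3.0 kcal/mol (this shift includes the effect of dropping the dispersion correction). Beside that, in electronic energy in the gas phase, the change from B3LYP-D3(BJ)/def2-SVP to B3LYP-D3(BJ)/6-31G(d)//B3LYP-D3(BJ)/def2-SVP moves the barrier, counted from the reactant at its lowest located minimum, by 0.5 kcal/mol, which counts as about the same. For the remaining functional, in electronic energy in the gas phase, the change from B3LYP-D3(BJ)/def2-SVP to PBE0-D3(BJ)/def2-TZVP//B3LYP-D3(BJ)/def2-SVP lowers the barrier, counted from the reactant at its lowest located minimum, by 2.3 kcal/mol.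

Does a surrounding medium move the count? For the polar medium, going from the gas phase to a conductor-like polarizable continuum model of acetonitrile at B3LYP-D3(BJ)/def2-SVP, in electronic energy, moves the barrier, counted from the reactant at its lowest located minimum, by 0.0 kcal/mol, which counts as about the same. Next to it, going from the gas phase to the SMD (solvation model based on density) continuum model of acetonitrile at B3LYP-D3(BJ)/def2-SVP, in electronic energy, moves the barrier, counted from the reactant at its lowest located minimum, by 0.3 kcal/mol, which counts as about the same. For the second medium, going from the gas phase to a conductor-like polarizable continuum model of toluene at B3LYP-D3(BJ)/def2-SVP, in electronic energy, moves the barrier, counted from the reactant at its lowest located minimum, by 0.0 kcal/mol, which counts as about the same, and going from the gas phase to the SMD (solvation model based on density) continuum model of toluene at B3LYP-D3(BJ)/def2-SVP, in electronic energy, moves the barrier, counted from the reactant at its lowest located minimum, by 0.3 kcal/mol, which counts as about the same.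

Where does the step lead? The path ends with a -41.2 kcal/mol reaction energy in electronic energy between the minima at the two ends of the path at B3LYP-D3(BJ)/def2-SVP in the gas phase. The step shows a -44.9 kcal/mol reaction energy in electronic energy between the minima at the two ends of the path at ωB97M-V/def2-TZVP//B3LYP-D3(BJ)/def2-SVP in the gas phase.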